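Which bonds change when this ring gives up carbon monoxide, and what barrier goes with that step?

Start from the drawing and the groups on the atoms that react: `C[C:5]1=[C:8](c2ccc(Cl)cc2)[N:6](C)[C:4](=[O:9])[C:2]1=O>>C[C:5](/[C:8](c1ccc(Cl)cc1)=[N:6]/C)=[C:2]=O.[C-:4]#[O+:9]`. The step drawn here, read from left to right, is a loss of carbon monoxide from a pyrrole-2,3-dione to an imidoylketene. C5 carries a methyl group, C8 carries a phenyl ring with a chlorine para to the point of attachment, and N6 carries a methyl group. C4 carries O9 as a carbonyl oxygen, and C2 carries a second carbonyl oxygen, which has no label. The reactant is a five-membered ring of one nitrogen and four carbons, and its two carbonyl carbons stand side by side. In that ring, C5 and C8 share a double bond, and N6 is joined to C8 and C4 by single bonds.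

Two bonds break, N6-C4 and C4-C2, and these are the two ring bonds at C4. C4 leaves with O9 as carbon monoxide, which is drawn with a formal negative charge on C4 and a formal positive charge on O9. The bond C4-O9 is drawn double in the reactant and triple in this product. In the open-chain product, N6-C8 rises to a double bond, which leaves N6 with two neighbours, C8 and its methyl group. C2-C5 also rises to a double bond, and C5-C8 drops to a single bond. C2 ends with two double bonds, one to C5 and one to its oxygen.

One level serves throughout, B3LYP-D3(BJ)/def2-SVP, and the energies are electronic; the geometries are those optimised in the gas phase, and a solvent model enters by single-point energies on them; the zero of every barrier is the reactant at its lowest located minimum. This step's barrier is 50.5 kcal/mol in the gas phase and 55.5 kcal/mol in a conductor-like polarizable continuum model of acetonitrile: a change of +5.0 kcal/mol. With 245 steps of this class counted, the median shift of the barrier is +5.1 kcal/mol; eight of ten lie between +4.0 kcal/mol and +6.0 kcal/mol; this step belongs to those counted and lies within that span. Where a further step of this class comes in, its barrier in the gas phase plus 5.1 kcal/mol stands for the one in the conductor-like model of acetonitrile, the margin being 1.1 kcal/mol, the farthest that the span runs from its median; what the margin covers is the shift's spread among the counted steps, not a model's error. With this step's own numbers the rule reads 50.5 kcal/mol plus 5.1 kcal/mol, or 55.6 kcal/mol; the calculation in the conductor-like model of acetonitrile gives 55.5 kcal/mol, a distance of 0.1 kcal/mol, inside the margin; the barrier in the gas phase, left as it is, lies 5.0 kcal/mol from the value computed in the conductor-like model of acetonitrile.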